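`[H]/N=[C:1](/[N:2]=[N:5]/[H])[CH3:6]`

Two bonds carry this step. C6-N2 forms and C6-C1 breaks. I write the reactant as `[H]/N=[C:1](/[N:2]=[N:5]/[H])[CH3:6]` and the product as `[H]/N=[C-:1]/[N+:2](=[N:5]/[H])[CH3:6]`.

I read the reactant. C6 is a methyl carbon. It is bonded to C1. C1 is double-bonded to an imine nitrogen that bears a hydrogen, and single-bonded to N2. N2 is double-bonded to N5, which also bears a hydrogen.

I read the product. The methyl group stands on N2, the neighbour of C1. N2 is drawn with a formal positive charge and C1 with a formal negative charge. C1 keeps two neighbours there, the imine nitrogen and N2. The molecule stays in one piece.

C6, C1 and N2 are the reacting atoms, and C1 and N2 are bonded to each other. So the three close a ring of three atoms at the saddle point. I commit to that shape and ask my questions. How long are the two bonds to C6 there? Which of them has made the greater share of its change? What happens to the nitrogen-nitrogen double bond next door? How high is the barrier, and what does the charge-separated product cost?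

The saddle point and the energies are the RGD1 data set's: electronic energies at B3LYP-D3/TZVP in the gas phase, each side as the set optimised it. The set assigned the saddle point to this reaction with a trained classifier and reports no path followed from it at a DFT level. Bond orders (Wiberg, IAO basis) and IAO charges are ours, at B3LYP-D3(BJ)/def2-SVP on the set's geometries.

Geometry comes next. The optimised saddle point has C6-N2 at 1.98 Å and C6-C1 at 2.22 Å at the transition state. The bond orders to the methyl carbon are a bond order of 0.41 for C6-N2 and a bond order of 0.23 for C6-C1. On the shares of change: C6-N2 stands at 43% of its change in bond order, and C6-C1 stands at 77% of its change in bond order. Comparing the two, at the transition state, C6-C1 is further along than C6-N2. The calculation also assigns a synchronicity of 0.71 at the transition state.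

Now the neighbour bond. It is drawn double on both sides, and the computed value is a bond order of 1.46 for N2-N5 at the transition state.

Which side does the saddle point look like? The two forming and breaking bonds have made 60% of their change in bond order on average, and this is a late transition state.

Now the energies. How high is the climb? The calculation finds a barrier of 67.8 kcal/mol above the reactant. How do the two sides compare? Between them stands a reaction energy of 39.7 kcal/mol. That leaves the way back, with a reverse barrier above the product that comes to 28.1 kcal/mol.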